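What happens in `CO[C:3]([O:6][CH2:8][C:1](c1ccc(Br)cc1)=[CH2:5])=[S:2]>>CO[C:3](=[O:6])[S:2][CH2:5][C:1](c1ccc(Br)cc1)=[CH2:8]`, and how high is the barrier of this step?

One bond has to be made, S2-C5, and one has to be broken, O6-C8. As drawn, from left to right, this step is a concerted [3,3] rearrangement of an O-allylic thiono compound to the S-allylic thiolo compound.

Take the reactant atom by atom. C3 is the carbon of the thiocarbonyl group: it carries a methoxy group, a double bond to S2 and a single bond to O6. O6 links C3 to C8, a methylene carbon. C8 is bonded to C1, and C1 carries a para-bromophenyl ring and a double bond to C5, a terminal methylene carbon. Read along the chain, the atoms run S2, C3, O6, C8, C1, C5, with S2 and C5 at its two ends and O6-C8 in its middle. S2 bears C3 alone, and C5 bears C1 and two hydrogens.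

Two further bonds on each side of the chain change as drawn. C3-O6 rises to a double bond and S2-C3 drops to a single bond. C8-C1 rises to a double bond and C1-C5 drops to a single bond. In the product, O6 is a carbonyl oxygen on C3, S2 bridges C3 and C5, and C8 is the terminal methylene carbon of the new double bond on C1. At the saddle point the reacting atoms form a ring of six atoms, in a chair shape.

The geometries come from B3LYP-D3(BJ)/def2-SVP; the barriers, electronic energies in the gas phase, count from the reactant at its lowest located minimum. 26.6 kcal/mol at B3LYP-D3(BJ)/def2-SVP, 25.0 kcal/mol at B3LYP-D3(BJ)/def2-TZVP: this step's barrier moves by -1.6 kcal/mol between the two. The class's own record, 201 steps computed alike: a median move of -1.4 kcal/mol, eight of ten from -2.1 kcal/mol to -0.8 kcal/mol: this step lies inside that span. What to allow for on a next step of this class computed alike: 0.7 kcal/mol around the barrier at B3LYP-D3(BJ)/def2-SVP with the class's median added, as in eight of ten or more of these steps. If nothing is added, this step's barrier at B3LYP-D3(BJ)/def2-SVP is 1.6 kcal/mol off the one at B3LYP-D3(BJ)/def2-TZVP; the sum with the median, 25.2 kcal/mol, is 0.2 kcal/mol off, within the allowance. None of the 201 steps counted is this step.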